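In `C/[CH:8]=[CH:7]/[CH:5]=[CH:3]/C#N.N#C[C:2]#[CH:9]>>C[C@H:8]1[CH:7]=[CH:5][C@@H:3](C#N)[CH:9]=[C:2]1C#N`, the open chain of four carbons C8, C7, C5 and C3 carries a different group at each end: C8 bears a methyl group and one hydrogen, C3 bears a cyano group and one hydrogen, and the inner atoms C7 and C5 bear one hydrogen each. Its double bonds are C8-C7 and C5-C3, joined through the single bond C7-C5. The partner molecule holds a carbon-carbon triple bond, C2-C9, with a cyano group on C2 and a hydrogen on C9. Three of the four atoms that take up a new bond carry a group other than hydrogen, and C9 has hydrogen alone. The methyl-bearing C8 joins the cyano-bearing C2, where the new bond C8-C2 forms, and the cyano-bearing C3 joins the hydrogen-bearing C9, where the new bond C3-C9 forms. In the same step, C8-C7 and C5-C3 each drop to a single bond, C7-C5 rises to a double bond, and C2-C9 drops to a double bond. The product holds a new ring of six carbon atoms, in which C8 and C3 are now stereocentres, each bearing its group and one hydrogen.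

As drawn, this reaction is a Diels-Alder reaction with an alkyne as the dienophile; a card (a summary in numbers, counted over reactions of one class) of that class is counted over 36 such reactions that we have computed ourselves; without exception they pair cyanoacetylene or dicyanoacetylene with a cyclopentadiene or a furan that bears one group, or with a 1,3-butadiene that bears one or two groups; in all they have 10 to 11 non-hydrogen atoms. At ωB97M-V/def2-TZVP//B3LYP-D3(BJ)/def2-SVP in the gas phase, all energies are electronic; a barrier counts from the separated molecules. The card's barriers have a median of 17.5 kcal/mol; eight of ten lie between 15.7 kcal/mol and 22.2 kcal/mol. On its own members, one left out at a time, the card's estimate errs by 2.0 kcal/mol on the mean and stays within two kcal/mol for 64% of them. Without this reaction in the count the card's median, its estimate, is 17.4 kcal/mol. Calculated, this reaction's barrier is 20.3 kcal/mol. This reaction's barrier falls inside the span of eight of ten of the card's barriers. 2.9 kcal/mol too low: so the estimate came out, a miss larger than the card's mean error of 2.0 kcal/mol. For the two forming bonds the card keeps two counts: one of the shorter and one of the longer in each reaction; at the saddle point, eight of ten of the card's reactions show the shorter forming bond (C3-C9 here) at 1.97 Å to 2.21 Å; estimate 2.07 Å, calculation 2.07 Å; eight of ten of the card's reactions show the longer forming bond (C8-C2 here) at 2.37 Å to 2.76 Å; estimate 2.50 Å, calculation 2.53 Å.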